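In `C[Si](C)(C)[C@@H:4]([O:8][CH:7]=[CH2:5])[CH:3]=[CH2:2]>>C[Si](C)(C)/[CH:4]=[CH:3]\[CH2:2][CH2:5][CH:7]=[O:8]`, a trimethylsilyl group sits on C4, a stereocentre as drawn that also bears O8, C3 and one hydrogen. As drawn, from left to right, this step is a Claisen-type [3,3]-sigmatropic rearrangement of an allyl vinyl or allyl aryl ether, sulfide or amine. The reactant is an ether, and its oxygen O8 links two unsaturated carbon fragments. On one side stands C4, which carries the silyl group and the vinyl unit made up of C3 and C2. On the other side stands C7, which bears one hydrogen and is double-bonded to C5. C3 likewise bears one hydrogen. C2 and C5 are both methylene ends, and nothing but hydrogen sits on either of them. The reacting atoms run as an open chain in the order C2, C3, C4, O8, C7, C5. The silyl group is the one substituent on this chain other than hydrogen, and its three methyl groups stand outside it. The two methylene ends of the chain are the atoms that become joined. C5-C2 forms and O8-C4 breaks. C7-O8 rises to a double bond and C5-C7 drops to a single bond. C4-C3 rises to a double bond and C3-C2 drops to a single bond. At the saddle point the six reacting atoms form a ring, and its shape is a boat. The product is an open chain with an aldehyde group at C7. C4 is no longer a stereocentre: it now bears silicon and one hydrogen on a new double bond, across which silicon and C2 are drawn cis. On geometries from B3LYP-D3(BJ)/def2-SVP throughout: electronic energies in the gas phase, with barriers from the reactant at its lowest located minimum. This step's barrier reads 28.9 kcal/mol at B3LYP-D3(BJ)/def2-SVP and 36.0 kcal/mol at ωB97M-V/def2-TZVP, a move by +7.1 kcal/mol. Among the 2,091 steps of its class computed alike the median move is +6.1 kcal/mol; between +4.8 kcal/mol and +7.6 kcal/mol lie eight of ten: this step lies inside that span. Add the class's median to a barrier at B3LYP-D3(BJ)/def2-SVP: in eight of ten or more of these steps the sum lay within 1.5 kcal/mol of the barrier at ωB97M-V/def2-TZVP; on a next step of the class allow for as much. For this step the sum is 35.0 kcal/mol and the barrier at ωB97M-V/def2-TZVP 36.0 kcal/mol: 1.0 kcal/mol apart, within the allowance.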